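Start with what you can read off the drawing: `C[N+:10]#[C-:6].CO[c:8]1[n:4][n:1][c:11](OC)[n:7][n:9]1>>CO[C@:8]12/[C:6](=[N:10]\C)[C@:11](OC)([N:1]=[N:4]1)[N:7]=[N:9]2`. The tetrazine is a six-membered ring of two carbons and four nitrogens. C8 and C11 are its carbons, and each carries a methoxy group. C6 is the terminal carbon of the isocyanide and bears the formal negative charge. N10 next to it bears the positive charge and the methyl group.

What must change? Two bonds form, C6-C8 and C6-C11, so C6 ends up bonded to both ring carbons. N1-N4 and N9-N7 each rise to a double bond, and C6-N10 ends as a double bond. The step drawn here, read from left to right, is a [4+1] cycloaddition of an isocyanide to a 1,2,4,5-tetrazine.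

What would you expect from the structures alone? The forecaster pictured C6 as a masked carbene with a lone pair. It reasoned that the methoxy groups should slow the step by raising the empty ring orbital that the lone pair must attack. The forecaster thought the electron-poor ring should still be approachable, and that building two bonds from one atom would demand a compact, well-organised transition state. Those pulls were expected to set the height of the barrier. The two new carbon-carbon bonds and the change from isocyanide to imine were expected to be strongly favourable. The forecaster reasoned that losing the ring pi system and forming the cage would take much of that back, and it still expected the step to run clearly downhill.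

So how high is the climb? One convention comes first: energies are given in electronic energy at ωB97M-V/def2-TZVP//B3LYP-D3(BJ)/def2-SVP in the gas phase, unless something else is named, and a barrier is counted from the separated molecules. The calculation arrives at a barrier in electronic energy above the separated molecules at ωB97M-V/def2-TZVP//B3LYP-D3(BJ)/def2-SVP in the gas phase that comes to 22.4 kcal/mol. The blind forecast of 24.0 kcal/mol for the barrier in electronic energy above the separated molecules at ωB97M-V/def2-TZVP//B3LYP-D3(BJ)/def2-SVP in the gas phase lies 1.6 kcal/mol over the calculated value and counts as a hit.

Now change the method and keep the structures. With the saddle point and the minima on both sides kept as optimised at B3LYP-D3(BJ)/def2-SVP, the barrier in electronic energy above the separated molecules in the gas phase comes to 19.0 kcal/mol at B3LYP-D3(BJ)/def2-SVP, 17.9 kcal/mol at B3LYP-D3(BJ)/6-31G(d), 12.2 kcal/mol at PBE0-D3(BJ)/def2-SVP, 19.8 kcal/mol at ωB97X-D/def2-SVP and 22.4 kcal/mol at ωB97M-V/def2-TZVP. Take these one comparison at a time. Set against B3LYP-D3(BJ)/def2-SVP, B3LYP-D3(BJ)/6-31G(d)//B3LYP-D3(BJ)/def2-SVP lowers the barrier, counted from the separated molecules, by 1.1 kcal/mol, both in electronic energy in the gas phase. Here is the second comparison: set against B3LYP-D3(BJ)/def2-SVP, PBE0-D3(BJ)/def2-SVP//B3LYP-D3(BJ)/def2-SVP lowers the barrier, counted from the separated molecules, by 6.8 kcal/mol, both in electronic energy in the gas phase. And the third? Set against B3LYP-D3(BJ)/def2-SVP, ωB97X-D/def2-SVP//B3LYP-D3(BJ)/def2-SVP moves the barrier, counted from the separated molecules, by 0.8 kcal/mol, which counts as about the same, both in electronic energy in the gas phase.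

What does a surrounding medium do? You have four continuum treatments to go through. Going from the gas phase to a conductor-like polarizable continuum model of acetonitrile at B3LYP-D3(BJ)/def2-SVP, in electronic energy, moves the barrier, counted from the separated molecules, by 0.2 kcal/mol, which counts as about the same. The second treatment is this: going from the gas phase to the SMD (solvation model based on density) continuum model of acetonitrile at B3LYP-D3(BJ)/def2-SVP, in electronic energy, moves the barrier, counted from the separated molecules, by 0.8 kcal/mol, which counts as about the same. The third reads differently in its medium: going from the gas phase to a conductor-like polarizable continuum model of toluene at B3LYP-D3(BJ)/def2-SVP, in electronic energy, moves the barrier, counted from the separated molecules, by 0.1 kcal/mol, which counts as about the same. With the last one, going from the gas phase to the SMD (solvation model based on density) continuum model of toluene at B3LYP-D3(BJ)/def2-SVP, in electronic energy, raises the barrier, counted from the separated molecules, by 1.6 kcal/mol.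

Where does the step lead? The path ends on an 8.8 kcal/mol reaction energy in electronic energy between the minima at the two ends of the path at ωB97M-V/def2-TZVP//B3LYP-D3(BJ)/def2-SVP in the gas phase. The same path carries a 12.3 kcal/mol reaction energy in electronic energy between the minima at the two ends of the path at B3LYP-D3(BJ)/def2-SVP in the gas phase. The two sides have a 3.0 kcal/mol reaction energy in electronic energy between the separate, relaxed molecules of the two sides at ωB97M-V/def2-TZVP//B3LYP-D3(BJ)/def2-SVP in the gas phase. On the overall energy, the blind forecast of -22.0 kcal/mol for the reaction energy in electronic energy between the separate, relaxed molecules of the two sides at ωB97M-V/def2-TZVP//B3LYP-D3(BJ)/def2-SVP in the gas phase lies 25.0 kcal/mol under the calculated value.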